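`CO[C:9]1=[CH:1][CH2:2][C:4](=O)[O:3][CH2:8]1`

As drawn, a methoxy group sits on C9, and C9 is joined by a double bond to C1, which carries one hydrogen. The other ring neighbour of C9 is C8, a methylene carbon bonded to the ring oxygen O3. O3 is bonded in turn to C4, the carbonyl carbon of the ester group, and C4 is attached on its other side to C2, a second methylene carbon, which is bonded to C1. The reactant, `COC1=CCC(=O)OC1`, is a six-membered ring with one oxygen atom in it: a cyclic ester with a methoxy group on its carbon-carbon double bond.

The whole change is written `CO[C:9]1=[CH:1][CH2:2][C:4](=O)[O:3][CH2:8]1>>CO[C:9]([CH:1]=[CH2:2])=[CH2:8].O=[C:4]=[O:3]`. C2-C4 and C8-O3 break in the same step, and the ring comes apart into two molecules. In the carbon fragment, C2-C1 rises to a double bond, C9-C8 rises to a double bond, and C1-C9 drops to a single bond. In the other fragment, O3-C4 rises to a double bond. No hydrogen moves from one atom to another.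

The four ring carbons C8, C9, C1 and C2 make up the chain of the diene `[CH2:2]=[CH:1][C:9](=[CH2:8])OC`. The methoxy group remains on C9, now an inner carbon of that chain, and C1 is the other inner carbon, with its hydrogen. C8 and C2 are the two methylene ends, each with the two hydrogens it had in the ring. The ester group ends up as carbon dioxide, `O=[C:4]=[O:3]`: C4 remains bonded to its carbonyl oxygen and to O3, and these are the two oxygens of the new molecule.

34 reactions that we have computed ourselves make up a card of this reaction's class: each, as drawn, a retro-hetero-Diels-Alder loss of carbon dioxide from a 3,6-dihydro-2-pyranone to a diene, each with a path that joins its two ends; all of them start from a 3,6-dihydro-2-pyranone with a group at position 5. A barrier counts from the minimum at the reactant end of the path; all energies are electronic, at ωB97M-V/def2-TZVP//B3LYP-D3(BJ)/def2-SVP in the gas phase. From 44.6 kcal/mol to 47.2 kcal/mol run the middle eight tenths of the card's barriers; the median of all is 46.3 kcal/mol. The card's test on itself: each member is left out in turn and given the median of the others; the mean absolute error is 0.8 kcal/mol, and 85% of the estimates lie within two kcal/mol. This reaction's own estimate, made without it, is 46.3 kcal/mol. Its calculated barrier is 45.6 kcal/mol. This barrier lies inside the span in which eight of ten of the card's barriers lie. The estimate came out 0.7 kcal/mol too high, a miss about as large as the card's mean error of 0.8 kcal/mol. At the saddle point, C2-C4 measures 1.77 Å to 1.82 Å in eight of ten of the card's reactions, 1.79 Å by the card's estimate and 1.73 Å in the calculation; C8-O3 measures 2.13 Å to 2.18 Å in eight of ten of the card's reactions, 2.16 Å by the card's estimate and 2.16 Å in the calculation. Judged by how far the bond changes have come, the transition state is central.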